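Which bonds have to be made and broken in this step, `C1COC(/[CH:4]=[CH:5]/[CH:9]=[CH:8]\[CH:7]=[CH:2]/[CH:10]=[CH2:6])O1>>C1COC([C@H:4]2[CH2:6]\[CH:10]=[CH:2]/[CH:7]=[CH:8]\[CH:9]=[CH:5]/2)O1`? Read the labels and you see that C6-C4 forms, and it joins the two ends of the chain. Does any bond break outright? None does. C5-C4, C8-C9, C2-C7 and C6-C10 each drop to a single bond, while C9-C5, C7-C8 and C10-C2 each rise to a double bond. Now walk from C4 through C5, C9, C8, C7, C2, C10 and C6 and back to C4: you have counted an eight-membered ring. C4 also carries the five-membered ring with its two oxygens, and none of that ring's bonds changes as drawn. The step drawn here, read from left to right, is an 8 pi electrocyclic ring closure of an octatetraene. The barrier is counted from the lowest conformer of the tetraene; the reactant end of the computed path is a coiled form of the chain that lies above that conformer, so a height counted from that end is smaller and is not the barrier of the reaction.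

The saddle point and the minima on both sides were optimised at B3LYP-D3(BJ)/def2-SVP, and every other level you meet here is a single point on those structures. So what should you ask? How high is the barrier at each level, and what does the reaction energy come to at each? Unless the sentence names something else, read every energy as electronic energy at B3LYP-D3(BJ)/def2-SVP in the gas phase and every barrier as measured from the reactant at its lowest located minimum.

Start with the level of the geometry, where the calculation finds a barrier of 12.6 kcal/mol in electronic energy above the reactant at its lowest located minimum at B3LYP-D3(BJ)/def2-SVP in the gas phase. The first single point brings a barrier of 15.4 kcal/mol in electronic energy above the reactant at its lowest located minimum at M06-2X/6-311+G(d,p)//B3LYP-D3(BJ)/def2-SVP in the gas phase. The second gives you a barrier of 16.6 kcal/mol in electronic energy above the reactant at its lowest located minimum at ωB97M-V/def2-TZVP//B3LYP-D3(BJ)/def2-SVP in the gas phase. The third yields a barrier of 14.6 kcal/mol in electronic energy above the reactant at its lowest located minimum at ωB97X-D/def2-SVP//B3LYP-D3(BJ)/def2-SVP in the gas phase.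

What about the other end of the step, the closed ring? Keep the levels in the same order. The geometry's own level has a reaction energy that comes to -11.7 kcal/mol in electronic energy between the reactant and the product, each at its lowest located minimum at B3LYP-D3(BJ)/def2-SVP in the gas phase. The first single point brings a reaction energy that comes to -14.5 kcal/mol in electronic energy between the reactant and the product, each at its lowest located minimum at M06-2X/6-311+G(d,p)//B3LYP-D3(BJ)/def2-SVP in the gas phase. The second gives you a reaction energy that comes to -14.9 kcal/mol in electronic energy between the reactant and the product, each at its lowest located minimum at ωB97M-V/def2-TZVP//B3LYP-D3(BJ)/def2-SVP in the gas phase. The third yields a reaction energy that comes to -17.8 kcal/mol in electronic energy between the reactant and the product, each at its lowest located minimum at ωB97X-D/def2-SVP//B3LYP-D3(BJ)/def2-SVP in the gas phase.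

Now return to the barrier. How many kilocalories lie between each single point and the geometry's own level? Take them once more in the same order. Going from B3LYP-D3(BJ)/def2-SVP to M06-2X/6-311+G(d,p)//B3LYP-D3(BJ)/def2-SVP, in electronic energy in the gas phase, raises the barrier, counted from the reactant at its lowest located minimum, by 2.8 kcal/mol. Next, going from B3LYP-D3(BJ)/def2-SVP to ωB97M-V/def2-TZVP//B3LYP-D3(BJ)/def2-SVP, in electronic energy in the gas phase, raises the barrier, counted from the reactant at its lowest located minimum, by 4.0 kcal/mol. And for the third, going from B3LYP-D3(BJ)/def2-SVP to ωB97X-D/def2-SVP//B3LYP-D3(BJ)/def2-SVP, in electronic energy in the gas phase, raises the barrier, counted from the reactant at its lowest located minimum, by 2.0 kcal/mol.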